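Student: What happens, bond by bond, when this ketene meets this alkyne: `O=[C:4]=[C:3](Cl)Cl.N#C[C:9]#[CH:8]>>N#C[C:9]1=[CH:8][C:3](Cl)(Cl)[C:4]1=O`?

Tutor: Let us start with the drawing and read it atom by atom. In the ketene, C3 carries two chlorine atoms and is joined by a double bond to C4. C4 is joined by a second double bond to the oxygen atom, and it carries nothing else. In the alkyne, C8 carries one hydrogen atom, C9 carries the cyano group, and a triple bond joins C8 to C9.

Now compare the two sides of the arrow. The drawn product links C3 to C8 and C4 to C9, so C3-C8 forms and C4-C9 forms. C3-C4 drops to a single bond. C9-C8 is a triple bond on the left of the arrow and a double bond on the right. The oxygen atom stays on C4 as a carbonyl group, both chlorine atoms stay on C3, and the cyano group stays on C9. The drawn product holds a ring of four carbon atoms.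

As drawn, from left to right, this step is a [2+2] cycloaddition of a ketene with an alkyne to a cyclobutenone.

Two things stay open once the drawing is read: where the transition state lies, and how the two new bonds share out the change. To follow the path, we need two conventions. For the numbers that come, energies are given in electronic energy at B3LYP-D3(BJ)/def2-SVP in the gas phase and a barrier is counted from the complex of the two partners, unless something else is named. The charges are IAO charges and the bond orders are of Wiberg's kind, in the IAO basis.

The atoms to watch are C3 with C8 and C4 with C9. The point at 1% of the stretch of the path in which the bonds change has an electronic energy at B3LYP-D3(BJ)/def2-SVP in the gas phase of 17.7 kcal/mol above the complex of the two partners, with 2.82 Å for C3-C8 (bond order 0.02), 2.33 Å for C4-C9 (0.09).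

Where does the transition state lie? The transition state comes at 19% of the stretch of the path in which the bonds change. How high is it? Its height in the calculation is a barrier that comes to 27.5 kcal/mol above the complex of the two partners, in electronic energy at B3LYP-D3(BJ)/def2-SVP in the gas phase. Beside it stands a barrier that comes to 31.7 kcal/mol above the complex of the two partners, in electronic energy at ωB97M-V/def2-TZVP//B3LYP-D3(BJ)/def2-SVP in the gas phase.

How far have the two forming bonds come at that point? At the transition state the two forming bonds stand, on average, at 34% of their change in bond order; under 40% counts as early and over 60% as late, so it is early; the per cent of the stretch measures something else, the place on the way.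

Do C3-C8 and C4-C9 change together or one after the other? Along the path C3-C8 lags behind C4-C9. C4-C9 has made half of its change by 19% of the stretch of the path in which the bonds change, and C3-C8 has made half of its change by 60% of that stretch. The path has a single stage.

Now look once more at C3-C8 and C4-C9. The point at 98% of the stretch of the path in which the bonds change has an electronic energy at B3LYP-D3(BJ)/def2-SVP in the gas phase of 7.1 kcal/mol below the complex of the two partners, with 1.61 Å for C3-C8 (bond order 0.94), 1.50 Å for C4-C9 (0.92).

From the point at 98% of that stretch the energy has 40.8 kcal/mol yet to fall to the minimum at the product end of the path. For the whole step, the result is a reaction energy of -47.9 kcal/mol between the minima at the two ends of the path, in electronic energy at B3LYP-D3(BJ)/def2-SVP in the gas phase.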